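In the reaction `C/[N:5]=[CH:9]/[CH-:3][N+:2]#[C:6]c1cccc(C#N)c1>>C[n:5]1[cH:9][cH:3][n:2][c:6]1-c1cccc(C#N)c1`, a methyl group sits on N5 and a meta-cyanophenyl group on C6. The step drawn here, read from left to right, is a ring closure of a C-imidoyl nitrile ylide to an imidazole. The reactant `C/[N:5]=[CH:9]/[CH-:3][N+:2]#[C:6]c1cccc(C#N)c1` is an open chain whose five heavy atoms run N5, C9, C3, N2, C6, and each of C9 and C3 bears one hydrogen. N5 and C6 are the two ends of that chain. C3 carries the formal negative charge and N2 the formal positive charge. N2 is triply bonded to C6, and C9-N5 is drawn as a double bond. The one bond that forms is C6-N5, which joins the two ends and closes a five-membered ring. In the drawing, C9-N5 drops to a single bond, C3-C9 rises to a double bond, and C6-N2 is a double bond in place of a triple one. In the imidazole `C[n:5]1[cH:9][cH:3][n:2][c:6]1-c1cccc(C#N)c1`, N5 bears three ring and methyl bonds to C9, C6 and carbon of the methyl group, C6 bears the aryl ring between N2 and N5, and the formal charges are gone. On geometries from B3LYP-D3(BJ)/def2-SVP throughout: electronic energies in the gas phase, with barriers from the reactant at its lowest located minimum. Between B3LYP-D3(BJ)/def2-SVP and ωB97M-V/def2-TZVP this step's barrier moves by +0.9 kcal/mol: from 2.0 kcal/mol to 2.9 kcal/mol. Of its class 77 steps are computed alike: for them that move has a median of -0.5 kcal/mol, and eight of ten lie between -1.1 kcal/mol and +1.0 kcal/mol: this step lies inside that span. In the median the class hardly moves, by -0.5 kcal/mol: what matters is the allowance; for a next step of this class computed alike, add the class's median to its barrier at B3LYP-D3(BJ)/def2-SVP and allow 1.5 kcal/mol either way for the barrier at ωB97M-V/def2-TZVP: eight of ten or more of the counted steps lay inside. Taken as it is, this step's barrier at B3LYP-D3(BJ)/def2-SVP misses the one at ωB97M-V/def2-TZVP by 0.9 kcal/mol; the sum with the median is 1.5 kcal/mol, 1.4 kcal/mol the distance left: within the allowance; on this step the median added makes the miss larger, not smaller. This step belongs to the 77 steps counted.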